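Notes to self on `O[CH:5]=[CH2:8].[H]/N=[CH:6]\[NH2:7]>>[H]/N=[CH:6]\[CH2:8][C@@H:5](O)[NH2:7]`. What sits on the reacting atoms? In `O[CH:5]=[CH2:8]`, C5 carries the hydroxyl group and is double-bonded to C8, a terminal methylene carbon. In `[H]/N=[CH:6]\[NH2:7]`, C6 is the carbon in the middle, double-bonded to the imine nitrogen and single-bonded to the amino nitrogen N7. The product `[H]/N=[CH:6]\[CH2:8][C@@H:5](O)[NH2:7]` is one molecule.

Bookkeeping from the drawings. C6-C8 forms. N7-C5 forms. N7-C6 breaks. C5-C8 drops to a single bond. The imine group on C6 is drawn the same on both sides, and the hydroxyl group is still on C5 in the product, now next to the amino group. The four reacting atoms C5, C8, C6 and N7 make a four-membered ring at the saddle point.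

What would one expect from the structures alone? The forecaster reasoned that the hydroxyl group pushes electron density onto C8, making it the nucleophilic end of the enol. The forecaster judged C6 to be an electrophilic imine carbon, so that attack of C8 on C6 should be what drives the step. It reasoned that this attack would force N7 off C6. On that reasoning the forecaster expected C6-C8 to show a greater share of its change than N7-C6 at the saddle point. For the geometry, the forecaster pictured a partly made carbon-carbon contact, and it expected N7-C6 to be clearly stretched yet still bonded. The forecaster thought a neutral four-centre exchange without a catalyst should be costly. It also reasoned that amidine conjugation gives N7-C6 some double-bond character, so that breaking it would add to the cost.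

Now the saddle-point geometry. The calculation gives lengths of 1.75 Å for C6-C8 and 1.98 Å for N7-C5 and 1.55 Å for N7-C6 at the transition state. On the forming carbon-carbon bond: the forecast of 2.05 Å for C6-C8 came out 0.30 Å too long. On the breaking bond: the forecast of 1.95 Å for N7-C6 came out 0.40 Å too long.

How far has each bond come? A convention before anything else: charges are IAO charges and bond orders are Wiberg bond orders in the IAO basis, at B3LYP-D3(BJ)/def2-SVP on the data set's geometries. The calculation gives C6-C8 with a bond order of 0.67 at the transition state, N7-C5 with a bond order of 0.44 and N7-C6 with a bond order of 0.83. The former double bond appears as C5-C8 with a bond order of 1.16. As shares of the change: C6-C8 has made 65% of its change in bond order, N7-C5 has made 43% of its change in bond order, and N7-C6 has made 31% of its change in bond order. For the two forming bonds, C6-C8 is further along than N7-C5 at the transition state. On which bond is further along: the blind forecast that C6-C8 would be further along than N7-C6 at the transition state holds: at the transition state, C6-C8 is further along than N7-C6. Where does the saddle point sit overall? The calculation says that on average the three forming and breaking bonds stand at 46% of their change in bond order at the transition state, and the transition state is central.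

Where does the charge sit in the ring? The calculation gives C8 with a charge of -0.39 e at the transition state and C6 with a charge of 0.13 e for the two carbons of the new carbon-carbon bond. The other pair shows N7 with a charge of -0.46 e and C5 with a charge of 0.19 e.

Energies come after the geometry. Convention: what follows is electronic energy at B3LYP-D3/TZVP in the gas phase wherever nothing else is named, with each barrier counted from the separate reactants, each as the data set optimised it on its own. The energies are the RGD1 data set's own, at B3LYP-D3/TZVP; the set assigned the saddle point to this reaction with a trained classifier and reports no path followed from it at a DFT level; bond orders and charges are ours, at B3LYP-D3(BJ)/def2-SVP on the data set's geometries. How high is the climb? The calculation gives a 56.6 kcal/mol barrier in electronic energy at B3LYP-D3/TZVP in the gas phase (above the separate reactants, each as the data set optimised it on its own). On that number: the blind forecast of 42.0 kcal/mol for the barrier in electronic energy at B3LYP-D3/TZVP in the gas phase (above the separate reactants, each as the data set optimised it on its own) came out 14.6 kcal/mol too low. How do the two sides compare? The calculation gives a reaction energy of -16.4 kcal/mol in electronic energy at B3LYP-D3/TZVP in the gas phase (between the molecules of the two sides, each as the data set optimised it on its own). For the way back, the calculation gives a reverse barrier of 73.0 kcal/mol in electronic energy at B3LYP-D3/TZVP in the gas phase (above the product as the data set optimised it on its own).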